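What changes in this molecule when its aryl group shifts, and how much does the barrier of that step depend on the calculation behind it?

Look at the groups on the reacting atoms as drawn: `CS[C:1](=[S:2])[O:4][c:8]1ccccc1-c1ccncc1>>CS[C:1]([S:2][c:8]1ccccc1-c1ccncc1)=[O:4]`. C1 has three neighbours: a sulfur that bears a methyl group, S2 through a double bond, and O4 through a single bond. O4 is also bonded to C8, a carbon of a benzene ring. One of the two ring carbons next to C8 bears a pyridine ring, attached through the carbon opposite the pyridine nitrogen; the other bears a hydrogen. As drawn, from left to right, this step is a 1,3 shift of an aryl group from oxygen to sulfur in O-aryl thiono compounds.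

Now take the step bond by bond. O4 and S2 are the two ends of a chain of three atoms with C1 in the middle, and C8 is the ring carbon that passes from one end of that chain to the other. C8-O4 breaks, and C8-S2 forms. Within the chain, O4-C1 rises to a double bond, and C1-S2 drops to a single bond. The product is new in two places: S2 now links C1 to the benzene ring, and C1 now bears O4 as a carbonyl oxygen beside its two sulfurs.

Both barriers are electronic energies in the gas phase, counted from the reactant at its lowest located minimum, on geometries from B3LYP-D3(BJ)/def2-SVP. Between M06-2X/def2-TZVP and ωB97M-V/def2-TZVP this step's barrier moves by -3.0 kcal/mol: from 46.3 kcal/mol to 43.3 kcal/mol. In its class 253 steps are computed alike, median move -2.6 kcal/mol; eight of ten moves range from -2.8 kcal/mol to -2.4 kcal/mol: this step lies under the lower end of that span. The ωB97M-V/def2-TZVP barrier of a next step computed alike is estimated from its M06-2X/def2-TZVP barrier by adding the class's median, and 0.2 kcal/mol is the allowance: among the steps counted the allowance covered eight of ten or more. By themselves this step's two barriers differ by 3.0 kcal/mol; once the median is added the distance is 0.4 kcal/mol (the sum: 43.7 kcal/mol): outside the allowance. This step is itself among the 253 steps counted.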